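What barrier does the step `N#C[C:6](=[CH2:8])[CH-:9][N+:4]#[C:3]c1cccc(F)c1>>N#C[C:6]1=[CH:9][N:4]=[C:3](c2cccc(F)c2)[CH2:8]1` have at two kinds of calculation on one set of geometries, how does it stand among the steps of its class, and what allowance does it give for a next step of that class? The reactant `[CH2:8]=[C:6](C#N)[CH-:9][N+:4]#[C:3]c1cccc(F)c1` carries a cyano group on C6 and a fluorophenyl group on C3, with the fluorine meta to C3. The step drawn here, read from left to right, is a 1,5-electrocyclisation of a C-vinyl nitrile ylide. C6 is bonded to the cyano group, to C9 and, by a double bond, to the methylene end C8. C9 bears one hydrogen and the formal negative charge. It is joined to N4, which bears the formal positive charge and a triple bond to C3. C3-C8 forms and joins the two ends of the chain. C6-C8 drops to a single bond, and C9-C6 rises to a double bond. C3-N4 is drawn triple in the reactant and double in the product. The product `N#C[C:6]1=[CH:9][N:4]=[C:3](c2cccc(F)c2)[CH2:8]1` is a neutral five-membered ring in which C8 is a methylene between C3 and C6. The geometries come from B3LYP-D3(BJ)/def2-SVP; the barriers, electronic energies in the gas phase, count from the reactant at its lowest located minimum. The barrier of this step: 10.7 kcal/mol at B3LYP-D3(BJ)/def2-SVP; 8.7 kcal/mol at ωB97M-V/def2-TZVP; the move, -2.0 kcal/mol. Of its class 145 steps are computed alike: for them that move has a median of -2.7 kcal/mol, and eight of ten lie between -3.6 kcal/mol and -2.0 kcal/mol: this step lies at the upper edge of that span. Take what B3LYP-D3(BJ)/def2-SVP gives for the barrier of a next step computed alike, add the class's median, and the result estimates the ωB97M-V/def2-TZVP barrier within an allowance of 0.9 kcal/mol: no fewer than eight of ten counted steps lay within the allowance. The bare distance between this step's two barriers is 2.0 kcal/mol; adding the median gives 8.0 kcal/mol and leaves 0.7 kcal/mol: within the allowance. This step belongs to the 145 steps counted.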